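`O=C(C(F)(F)F)[CH:10]=[CH2:4].C[C:6](=[O:2])[O:9][OH:3]`

C4 is a methylene end of the double bond C4-C10. C10 carries one hydrogen and a carbonyl carbon, and that carbonyl carbon also bears a trifluoromethyl group. In the peracid, O3 holds H3 and is joined to O9. O9 sits on C6, which also bears the carbonyl oxygen O2 and a methyl group. The reaction as drawn is `O=C(C(F)(F)F)[CH:10]=[CH2:4].C[C:6](=[O:2])[O:9][OH:3]>>O=C(C(F)(F)F)[C@H:10]1[CH2:4][O:3]1.C[C:6]([OH:2])=[O:9]`. As drawn, from left to right, this step is an epoxidation of an alkene by a peracid (the Prilezhaev reaction). The drawing demands that C4-O3, C10-O3 and H3-O2 form, and that O3-H3 and O3-O9 break. The drawn product holds a three-membered ring, and the peracid ends as a carboxylic acid. The drawing alone leaves the timing of these changes open.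

The forecaster reasoned that the trifluoromethyl ketone on C10 would leave the double bond strongly electron-poor. Attack by an electrophilic oxygen should then be sluggish, with a barrier above that of a plain alkene. The forecaster mistakenly expected C10 to carry partial positive character through conjugation with the carbonyl, which in fact places that character on C4; on the forecaster's premise, O3 should then engage C4 first, with C10-O3 closing later. The forecaster reasoned that the proton transfer and the O3-O9 cleavage would accompany the oxygen transfer in a single stage through one transition state. A raised barrier should move the transition state later than for a plain alkene, and the forecaster judged that it would be central.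

Now the calculation, and each of these claims in turn. The charges are IAO charges and the bond orders are of Wiberg's kind, in the IAO basis. What follows is electronic energy at B3LYP-D3(BJ)/def2-SVP in the gas phase wherever nothing else is named, with each barrier counted from the complex of the two partners. How far does O3 stand from C4 and from C10 at the first point worth checking? 3% into the stretch of the path in which the bonds change, the electronic energy at B3LYP-D3(BJ)/def2-SVP in the gas phase stands at 12.8 kcal/mol above the complex of the two partners; C4-O3 is 2.23 Å long (bond order 0.09), C10-O3 is 2.57 Å long (0.05), H3-O2 is 1.70 Å long (0.11), O3-H3 is 1.00 Å long (0.74), O3-O9 is 1.44 Å long (0.94).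

Where does the transition state lie? The transition state comes at 38% of the stretch of the path in which the bonds change. The blind forecast that the transition state would be central does not hold: judged by how far the bond changes have come, the transition state is early. Its shape is s-cis: the non-reacting carbonyl group on C10 has its oxygen on the same side of its bond to C10 as the double bond C4-C10.

How high is this saddle? The climb comes out as a barrier of 25.2 kcal/mol in electronic energy above the complex of the two partners at B3LYP-D3(BJ)/def2-SVP in the gas phase. Beside it stands a barrier of 35.3 kcal/mol in electronic energy above the complex of the two partners at ωB97M-V/def2-TZVP//B3LYP-D3(BJ)/def2-SVP in the gas phase. The blind forecast of 20.0 kcal/mol for the barrier in electronic energy above the complex of the two partners at B3LYP-D3(BJ)/def2-SVP in the gas phase was 5.2 kcal/mol too low.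

Is there any intermediate to catch along the way, or only one stage? The blind forecast that the path would run in one stage holds: the path runs in one stage.

Do C4-O3 and C10-O3 change together, or one after the other? C4-O3 reaches half of its change at 37% of the stretch of the path in which the bonds change, and C10-O3 reaches half of its change at 68% of that stretch. Concerning the sequence of these two carbon-oxygen bonds, the blind forecast that C4-O3 would change before C10-O3 along the path holds: along the path C10-O3 lags behind C4-O3.

And does O3-O9 wait for H3 to move? Along the path O3-O9 changes before H3-O2, and along the path H3-O2 and O3-H3 change together.

What remains of O3-O9 and O3-H3 on the far side of the transition state? 50% into the stretch of the path in which the bonds change, the electronic energy at B3LYP-D3(BJ)/def2-SVP in the gas phase stands at 22.6 kcal/mol above the complex of the two partners; C4-O3 is 1.64 Å long (bond order 0.68), C10-O3 is 2.15 Å long (0.33), H3-O2 is 1.57 Å long (0.19), O3-H3 is 1.04 Å long (0.66), O3-O9 is 1.89 Å long (0.40). At 50% of that stretch the path is not yet at its end: the energy there lies 69.9 kcal/mol above the minimum at the product end of the path. The calculation arrives at a reaction energy of -47.3 kcal/mol in electronic energy between the minima at the two ends of the path at B3LYP-D3(BJ)/def2-SVP in the gas phase.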